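How high is the barrier for this hydrogen move on cobalt, and what does the complex look like on the way up? Here is the step, and I'll read it before touching any values: `[CoH:4]<-1(<-[C-]#[O+])(<-[CH:2](=[CH2:5]1)CS(c1nnc(s1)-c1cc(c(OC)c(c1)OC)OC)(=O)=O)(<-[C-:3]#[O+])<-[C-]#[O+]>>[Co:4](<-[C-]#[O+])(<-[C-:3]#[O+])(<-[C-]#[O+])[CH2:5][CH2:2]CS(=O)(=O)c1sc(nn1)-c1cc(c(c(c1)OC)OC)OC`

In the start drawing, Co4 carries H4, carbonyl ligands including C3, and the alkene C2-C5 held side-on. C5 is the terminal carbon of that alkene. C2 bears a methylene group that leads to a sulfonyl group, and the sulfonyl group ends in a thiadiazole ring carrying a trimethoxyphenyl group. All of that sulfonyl end is drawn the same on both sides of the step. In the end drawing, Co4 is bonded to C5, and C2 holds the former H4, C5 and the methylene group.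

What happens here is a hydride shift from cobalt to the inner carbon of a bound alkene. At the start Co4 carries three carbon monoxide ligands. C2-H4 forms, and Co4-H4 and Co4-C2 pass into an agostic contact. OrbMol v2 (a neural network potential) provided both geometries and energies; OrbMol v2 was fitted to ωB97M-V/def2-TZVPD, and a small network taught at this level on similar steps corrected geometries and energies alike.

Some things stay open on paper. How does the alkene lie against the hydride? At the start the alkene lies across the line from Co4 to H4, and at the saddle point it is still partly turned. Where does C3 sit relative to H4? At the start C3 stands opposite H4 on Co4, and at the end it stands beside H4. Does anything still tie H4 to the metal once it sits on C2? The drawing leaves it out, but at the end H4 and C2 are still held by Co4, an agostic contact.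

Now the shape at the three points. How far has H4 left Co4 at the top? Co4-H4 reads 1.49 Å in the transition state, against 1.47 Å before the step and 1.77 Å after the step. How much of the new bond exists there? C2-H4 moves from 1.63 Å in the transition state to 1.16 Å after the step. What happens to the contact between the metal and the inner alkene carbon? Co4-C2 goes from 2.07 Å through 2.13 Å at the saddle to 2.23 Å. And what does the alkene bond itself do as H4 arrives? C2-C5 passes from 1.39 Å before the step to 1.40 Å in the transition structure and to 1.50 Å after the step. Does C5 tighten onto the metal? Co4-C5 goes from 2.06 Å at the saddle point to 1.96 Å after the step. What about the carbonyl at C3? Before the step Co4-C3 is 1.83 Å, at the transition state 1.78 Å, after the step 1.78 Å. Which angles pin down the moving hydrogen? The angle Co4-H4-C2 is 86° at the saddle point, and the angle C5-Co4-H4 is 87° in the transition state.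

Then the energies. Barriers are counted from the first minimum, as gas-phase electronic energy. The path passes through a saddle point 8.3 kcal/mol above the start. One starting conformer underlies the barrier. Counted from the start, the final form is 5.1 kcal/mol lower. The same top gives an activation barrier of 13.4 kcal/mol for the way back.

Notes to self before moving on. Electronic energies include no zero-point energy, while a hydrogen moves in this step. The complex was taken as a singlet throughout. One arrangement of the ligands was computed. No other reactive group of the molecule was tested. Just this one step of the cycle was calculated. The drawing fixed which carbon ends on cobalt, and the calculation did not choose it.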